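How do I read this diazo ketone step from its structures, and what barrier does it have?

Start from the drawing and look at what sits on the reacting atoms: `CC(=O)OC[C@H:4](C(C)C)[C:1](=O)[CH:5]=[N+:7]=[N-:6]>>CC(=O)OC[C@H:4](C(C)C)[CH:5]=[C:1]=O.[N:7]#[N:6]`. The step drawn here, read from left to right, is a Wolff rearrangement.

The reactant is a ketone whose carbonyl carbon is C1. On one side of C1 stands C5, which bears one hydrogen and the diazo group. Within that group, N7 is joined to C5 and carries the formal positive charge, and N6 stands at the end with the formal negative charge. On the other side of C1 stands C4, a stereocentre. It bears a hydrogen, an isopropyl group and a methylene that carries the acetate ester through its oxygen. The atoms of the ester group have no labels, and none of its bonds is among those that change.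

Now read across the arrow. Two bonds break and one forms. C4-C1 breaks and C4-C5 forms, so C4 is attached to C5 on the right of the arrow. C5-N7 breaks, and the two nitrogen atoms leave as a separate molecule of nitrogen. N7-N6 is drawn double in the reactant and triple in that molecule.

The organic product is a ketene, and C1-C5 rises to a double bond. C1 now bears only C5 and its oxygen, with a double bond to each. C5 bears C4 and its hydrogen. The stereocentre C4 is drawn with the same sense, with C5 in the place that C1 held.

Gas phase, electronic energies, barriers from the reactant at its lowest located minimum; the geometries come from B3LYP-D3(BJ)/def2-SVP. Between M06-2X/def2-TZVP and ωB97M-V/def2-TZVP this step's barrier moves by -4.3 kcal/mol: from 36.9 kcal/mol to 32.6 kcal/mol. For that change the class's median is -4.0 kcal/mol over 97 steps computed alike; eight of ten lie between -4.3 kcal/mol and -3.7 kcal/mol; this step lies at the lower edge of that span. For a next step of this class computed alike: add the class's median to the barrier at M06-2X/def2-TZVP and allow for 0.3 kcal/mol: so near the sum came to the barrier at ωB97M-V/def2-TZVP in eight of ten or more of these steps. For this step the sum is 32.9 kcal/mol and the barrier at ωB97M-V/def2-TZVP 32.6 kcal/mol: 0.3 kcal/mol apart, within the allowance.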